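`Cl[C:7]#[N+:1][O-:5].CO/[CH:6]=[CH:4]\C`

The bonds of this step change inside a ring of five reacting atoms at the saddle point, C7, N1, O5, C4 and C6, and the reaction as drawn is `Cl[C:7]#[N+:1][O-:5].CO/[CH:6]=[CH:4]\C>>CO[C@H:6]1[C:7](Cl)=[N:1][O:5][C@H:4]1C`. One reactant is a nitrile oxide, `[O-:5][N+:1]#[C:7]Cl`, a chain of three atoms, C7, N1 and O5, with chlorine on C7. As drawn, C7-N1 is a triple bond, N1 carries a formal positive charge and O5 a formal negative charge. The other reactant, `C/[CH:4]=[CH:6]\OC`, is an enol ether: C6 and C4 are joined by a double bond, C6 carries the methoxy group through its oxygen, C4 carries a methyl group, and each of these two carbons bears one hydrogen. The methoxy and methyl groups stand cis across C6-C4 as drawn. The chain ends in C7 and O5, the double bond ends in C6 and C4, so a new ring can close by joining end to end. The product, `CO[C@H:6]1[C:7](Cl)=[N:1][O:5][C@H:4]1C`, shows which ends pair up: C7 is bound to C6, the carbon with the methoxy group, and O5 is bound to C4, the carbon with the methyl group. Two bonds form, C7-C6 and O5-C4, and they close a five-membered ring that runs C6, C7, N1, O5, C4. The bonds that pay for them lie in the reactants: C7-N1 drops to a double bond, and C6-C4 drops to a single bond. O5-N1 is drawn single on both sides of the arrow, and no bond is drawn as broken. Chlorine, methoxy and methyl stay outside the product ring as substituents, and the product is drawn neutral, with C6 and C4 as stereocentres. How high is the barrier of this step?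

Each number in a solvent rests on single points at the gas-phase geometries, in electronic energy at B3LYP-D3(BJ)/def2-SVP, and is set against the gas phase; the barrier is counted from the complex of the two partners; up to 0.5 kcal/mol counts as about the same. The calculation gives this step a barrier of 11.9 kcal/mol in the gas phase. In acetonitrile the conductor-like model raises the barrier by 1.1 kcal/mol and SMD raises it by 0.6 kcal/mol. In toluene the conductor-like model raises the barrier by 0.6 kcal/mol and SMD raises it by 0.5 kcal/mol: the second counts as about the same as in the gas phase. In the conductor-like model the barrier comes out about the same in acetonitrile and in toluene: 0.5 kcal/mol apart. By charge is meant the IAO charge. The labelled atoms are C7, N1 and O5 of the nitrile oxide and C6 and C4 of the enol ether; at them C7-C6 and O5-C4 form, C7-N1 drops to a double bond and C6-C4 drops to a single bond. The labelled atoms bear 0.20 e less charge, whatever its sign, at the transition state than at the reactant end of the path. In every 100 steps computed alike whose labelled atoms bear over 0.10 e less charge, signs aside, at the transition state, acetonitrile in the conductor-like model lowers the barrier in 31, raises it in 33 and leaves it about the same in 36: this step belongs to the 33 with the higher barrier; in SMD acetonitrile raises this step's barrier.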